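The bonds we care about are labelled in the drawing on the board: `C(c1[c:3](c(n(C)n1)CO/N=C/c1c(nn(c1Oc1ccc(Cl)cc1)C)C)[Cl:8])C.c1c(cc[c:1](c1)[O-:6])F>>c1cc(F)cc[c:1]1[O:6][c:3]1c(CO/N=C/c2c(n(C)nc2C)Oc2ccc(cc2)Cl)n(nc1CC)C.[Cl-:8]`. C3-O6 forms. C3-Cl8 breaks. The substrate has a five-membered ring with two nitrogens side by side. C3 belongs to that ring and bears Cl8. O6 carries the negative charge of the 4-fluorophenoxide. In kind, the step is an attack by an anion on a halogen-bearing aromatic carbon.

How high is the barrier of this step? And when we quote a barrier, which kind of energy do we mean, and from where do we count it?

For the numbers on this board, barriers count from the separate molecules, in gas-phase electronic energy, save where noted. The coordinates and energies were taken from the neural network potential OrbMol v2. For our saddle point the computation gives a 20.1 kcal/mol barrier above the separated molecules, in electronic energy. One starting conformer lies behind the barrier.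

Now we go from the bare electronic energy to free energy. In the treatment of low modes after Grimme, each vibration's entropy lies between that of a harmonic oscillator and that of a free rotor, the softer the vibration the closer to the rotor, while zero-point energy and enthalpy stay harmonic. With those terms in place, the same saddle point comes out with a 34.5 kcal/mol barrier above the separate molecules, in free energy (298 K and 1 atm, low modes after Grimme). Free energy instead of electronic energy raises the barrier from the separated molecules by 14.4 kcal/mol.

Next, the zero. The separate molecules are one choice. The two partners also have a minimum where they lie together, and that minimum is a zero of its own. Here we find a 44.9 kcal/mol barrier above the complex of the two partners, in electronic energy. From the two partners' complex the electronic barrier is 24.8 kcal/mol higher than from the separate molecules. Beside it stands a 44.1 kcal/mol barrier above the complex of the two partners, in free energy.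

Where does the step lead? On the product side O6 is bonded to C3, and Cl8 stands alone as chloride. The step has a reaction energy of -22.8 kcal/mol from start to end of the path, the products lying together as one complex (a count from the complex of the reactants, not from the isolated molecules), in electronic energy. The potential imitates ωB97M-V with def2-TZVPD. The energy of the saddle point was lowered by three tenths of a kcal/mol, a shift fitted to DFT on related steps.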